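`C[C:5](=[O:8])[O:3][CH2:7][C@@H:1](C)c1ccc(F)cc1`

Which groups sit on the reacting atoms? The acetate group is bound through the oxygen O3 to the methylene carbon C7. The neighbouring carbon C1 bears a methyl group, a para-fluorophenyl group and the hydrogen H1, which makes H1 a benzylic hydrogen. C1 is drawn as a stereocentre.

The whole step is drawn as `C[C:5](=[O:8])[O:3][CH2:7][C@@H:1](C)c1ccc(F)cc1>>C[C:5]([OH:8])=[O:3].C[C:1](c1ccc(F)cc1)=[CH2:7]`.

As drawn, from left to right, this step is an ester pyrolysis (syn elimination of an acid from a carboxylic or carbonic ester).

What stands on each side? On the left there is one molecule, the acetate ester `C[C:5](=[O:8])[O:3][CH2:7][C@@H:1](C)c1ccc(F)cc1`. On the right there are two: acetic acid `CC(=O)O` and the alkene `[CH2:7]=[C:1](C)c1ccc(F)cc1`, which carries the methyl and para-fluorophenyl groups on C1.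

Which bonds are new, and which are gone? The H1-O8 bond forms, and O8, the carbonyl oxygen of the ester, becomes the hydroxyl oxygen of the acid. The C1-H1 bond breaks. The C7-O3 bond breaks as well, and this parts the acid from the alkene.

What becomes of the bonds between the remaining atoms? C1-C7 rises to a double bond. O3-C5 rises to a double bond, while C5-O8 drops to a single bond, and the two oxygens of the acetate group trade roles.

Which atoms take part in the ring? H1, O8, C5, O3, C7 and C1 form a ring of six atoms at the transition state.

What becomes of the stereocentre? On the right C1 is a carbon of the double bond, and the stereocentre is gone.

The two reaction energies told here are taken between the separate, relaxed molecules of the two sides, as the product side's energy less the reactant side's; the level is B3LYP-D3(BJ)/def2-SVP in the gas phase, for geometries and harmonic frequencies too; throughout this class one molecule becomes two.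

This step has an electronic reaction energy of 16.8 kcal/mol; with zero-point energy it stands at 14.0 kcal/mol: a correction of -2.8 kcal/mol.

Zero-point energy is what vibrations hold even at absolute zero; two molecules made from one have fewer vibrations together than the one had.

For the 8,144 computed steps of whatever class in which one molecule becomes two, the largest with 24 non-hydrogen atoms, the corrections have their median at -3.8 kcal/mol; -5.0 kcal/mol to -2.4 kcal/mol holds four in five; for a step whose class is not counted, that gives: electronic reaction energy less 3.8 kcal/mol, margin 1.4 kcal/mol.

Counting this class alone, 226 steps give a median correction of -3.0 kcal/mol, four in five between -3.5 kcal/mol and -2.4 kcal/mol; this step lies inside that range.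

For a further step of the class: take 3.0 kcal/mol off its electronic reaction energy to obtain the one with zero-point energy; margin 0.6 kcal/mol (how far that range reaches from its median); such a margin covers the correction alone and says nothing of how accurate either reaction energy is.

Worked on this step, the rule by the count of molecules gives 13.0 kcal/mol; computed: 14.0 kcal/mol; 1.0 kcal/mol apart, inside the count's margin of 1.4 kcal/mol.

By the class's median, 16.8 kcal/mol less 3.0 kcal/mol, the estimate for this step is 13.8 kcal/mol: a gap of 0.2 kcal/mol to the computed 14.0 kcal/mol, inside the class's margin of 0.6 kcal/mol; on this step the class's rule is the closer of the two.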